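`C[N+:5](=[CH2:4])[CH2-:7].CO[CH:1]=[CH2:8]>>CO[C@H:1]1[CH2:7][N:5](C)[CH2:4][CH2:8]1`

`C/[N+:5]([CH2-:7])=[CH:4]/[C:6](C)=O.CO[CH:1]=[CH2:8]>>CO[C@H:1]1[CH2:7][N:5](C)[C@H:4]([C:6](C)=O)[CH2:8]1`

As drawn, from left to right, either reaction is a 1,3-dipolar cycloaddition of an azomethine ylide to an alkene.

Both reactions share one alkene, methyl vinyl ether, in which C1 carries the methoxy group and C8 is the terminal methylene carbon of the double bond C1-C8. Both also share the core of the dipole: the three atoms C4, N5 and C7, with a methyl group on N5, a double bond between C4 and N5, a formal positive charge on N5 and a formal negative charge on the methylene carbon C7. In the hydrogen member C4 is a methylene carbon bearing two hydrogens; in the acetyl member an acetyl group, attached through its carbonyl carbon C6, stands in place of one of them. This is the one group that is changed, and it sits directly on a reacting atom, an end of the dipole. In each reaction two bonds form, C4-C8 and C7-C1, and none is drawn as breaking; C4-N5 and C1-C8 each drop to a single bond. The atoms C1, C7, N5, C4 and C8 close a five-membered ring, and each product is a pyrrolidine with a methyl group on N5 and a methoxy group on C1. In the hydrogen member's product C4 is a methylene carbon; in the acetyl member's product C4 bears the acetyl group and is a stereocentre, as C1 is.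

Either member's barrier starts from the separated molecules; a gap is called only where it is larger than 1.0 kcal/mol; the geometries come from B3LYP-D3(BJ)/def2-SVP for both levels; electronic energy and the gas phase apply to every barrier here. The hydrogen member comes to a barrier of 2.9 kcal/mol at M06-2X/def2-TZVP, the acetyl member to one of 10.6 kcal/mol; the hydrogen member's is the lower by 7.7 kcal/mol. For the hydrogen member the barrier at ωB97M-V/def2-TZVP is 2.8 kcal/mol, for the acetyl member it is 10.2 kcal/mol: the hydrogen member has the lower barrier, by 7.4 kcal/mol. The barriers move by -0.1 kcal/mol for the hydrogen member and by -0.4 kcal/mol for the acetyl member between M06-2X/def2-TZVP and ωB97M-V/def2-TZVP: the gap (the acetyl member's barrier less the hydrogen member's) goes from +7.7 kcal/mol to +7.4 kcal/mol and so moves by 0.3 kcal/mol. Across 128 counted pairs of 141 reactions in this class, 0.2 kcal/mol is the median size of a barrier's move and 0.2 kcal/mol that of a gap's; eight of ten gaps move by 0.4 kcal/mol or less; counted over the 89 pairs whose gap is called at M06-2X/def2-TZVP: the same order at ωB97M-V/def2-TZVP in 85, the other order in none, too close to call in 4; this pair is among those counted. When a further pair of the class is taken up, the estimate of the gap at ωB97M-V/def2-TZVP is the gap at M06-2X/def2-TZVP, to within 0.4 kcal/mol in eight cases of ten; the barriers themselves move no further in this class: 0.2 kcal/mol in the median against 0.2 kcal/mol; none of these numbers says how accurate either level is. With 0.3 kcal/mol, the move of this pair's gap lies within the allowance of 0.4 kcal/mol; the order of the two holds, with the hydrogen member the lower at M06-2X/def2-TZVP as at ωB97M-V/def2-TZVP.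

How often such an estimate holds was counted on some computed cases of the class; for further cases it may hold less often.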